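`C/[CH:6]=[CH:2]\N.C=[CH:3][NH2:5]`

Bonds to track: C6-C3 forms, C2-N5 forms, N5-C3 breaks. The whole reaction is `C/[CH:6]=[CH:2]\N.C=[CH:3][NH2:5]>>C=[CH:3][C@@H:6](C)[CH:2](N)[NH2:5]`.

Reading the structures. In `C/[CH:6]=[CH:2]\N` the carbon C6 carries the methyl group and is doubly bonded to C2, which carries an amino group. In `C=[CH:3][NH2:5]` the carbon C3 is part of the vinyl group and holds the amino nitrogen N5. In the product `C=[CH:3][C@@H:6](C)[CH:2](N)[NH2:5]` the vinyl group sits on C6, and N5 sits on C2 next to the amino group that was already there. So the vinyl carbon and its nitrogen part company and add across the two alkene carbons of the other molecule. C2-C6 drops to a single bond. At the saddle point the reacting atoms C6, C2, N5 and C3 form a ring of four atoms.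

Note to self on the method: the saddle point and the minima on both sides were optimised at B3LYP-D3(BJ)/def2-SVP in the gas phase, and the other levels are single points on those structures.

Convention for these notes: unless something else is named, an energy here is an electronic energy at B3LYP-D3(BJ)/def2-SVP in the gas phase, and a barrier is counted from the separated molecules.

Questions to keep open. How high is the barrier for this step? What does changing the level do to that number?

Shifts come before the barriers, one level after the other. According to the calculation, going from B3LYP-D3(BJ)/def2-SVP to M06-2X/def2-TZVP//B3LYP-D3(BJ)/def2-SVP, in electronic energy in the gas phase, raises the barrier, counted from the separated molecules, by 4.0 kcal/mol. For the other one, going from B3LYP-D3(BJ)/def2-SVP to ωB97M-V/def2-TZVP//B3LYP-D3(BJ)/def2-SVP, in electronic energy in the gas phase, raises the barrier, counted from the separated molecules, by 2.9 kcal/mol.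

Now the barriers themselves, starting with the geometry's own level: keeping the structures of the saddle point and of the minima on both sides as B3LYP-D3(BJ)/def2-SVP gave them, the barrier in electronic energy above the separated molecules in the gas phase is 55.8 kcal/mol at B3LYP-D3(BJ)/def2-SVP, 59.8 kcal/mol at M06-2X/def2-TZVP and 58.6 kcal/mol at ωB97M-V/def2-TZVP.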